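`C=[C:9]=[CH:7]/[N:8]=[C:4](\C)N`

Four atoms carry everything that changes in this step: C4, N8, C7 and C9, and at the saddle point they form a ring of four. What do the drawn structures say? The reactant `C=[C:9]=[CH:7]/[N:8]=[C:4](\C)N` is an open chain. C9 is the middle carbon of an allene unit, joined to C7 on one side and to a terminal methylene end on the other. C7 is bonded to N8, and N8 is doubly bonded to C4, which bears a methyl group and an amino group. In the product `C=[C:9]1[CH:7]=[N:8][C:4]1(C)N` the chain has closed. C4-C9 forms. C7-C9 drops to a single bond. C7-N8 rises to a double bond. C4-N8 drops to a single bond. The methylene end stays outside, still doubly bonded to C9.

That much is bookkeeping. How high is the climb to the saddle point, and how far does the answer depend on the level that is asked? Before any energy can be read, its convention has to be fixed: energies are given in electronic energy at B3LYP-D3(BJ)/def2-SVP in the gas phase, unless something else is named, and a barrier is counted from the minimum at the reactant end of the path.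

The saddle point and both minima were optimised at B3LYP-D3(BJ)/def2-SVP, and there the calculation gives a barrier in electronic energy above the minimum at the reactant end of the path at B3LYP-D3(BJ)/def2-SVP in the gas phase that comes to 32.9 kcal/mol. Where does the closed product lie against the open chain? The same calculation gives a reaction energy in electronic energy between the minima at the two ends of the path at B3LYP-D3(BJ)/def2-SVP in the gas phase that comes to 8.7 kcal/mol.

What happens when the geometries are kept and another level is asked? The next calculation gives a barrier in electronic energy above the minimum at the reactant end of the path at M06-2X/def2-TZVP//B3LYP-D3(BJ)/def2-SVP in the gas phase that comes to 35.3 kcal/mol. As for the difference, going from B3LYP-D3(BJ)/def2-SVP to M06-2X/def2-TZVP//B3LYP-D3(BJ)/def2-SVP, in electronic energy in the gas phase, raises the barrier, counted from the minimum at the reactant end of the path, by 2.3 kcal/mol. For the two ends of the path it gives a reaction energy in electronic energy between the minima at the two ends of the path at M06-2X/def2-TZVP//B3LYP-D3(BJ)/def2-SVP in the gas phase that comes to 6.8 kcal/mol.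

And the third level? Here the calculation gives a barrier in electronic energy above the minimum at the reactant end of the path at ωB97M-V/def2-TZVP//B3LYP-D3(BJ)/def2-SVP in the gas phase that comes to 32.9 kcal/mol. Set against the starting value, going from B3LYP-D3(BJ)/def2-SVP to ωB97M-V/def2-TZVP//B3LYP-D3(BJ)/def2-SVP, in electronic energy in the gas phase, moves the barrier, counted from the minimum at the reactant end of the path, by 0.1 kcal/mol, which counts as about the same. What remains to be asked is the product's position, for which the calculation gives a reaction energy in electronic energy between the minima at the two ends of the path at ωB97M-V/def2-TZVP//B3LYP-D3(BJ)/def2-SVP in the gas phase that comes to 3.8 kcal/mol.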